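`FC(F)(F)[C:4]#[N+:5][O-:6].c1coc([C:7]2=[CH:1]CCC2)n1`

Read as drawn, both partners carry their substituents directly on the atoms that react. One partner is a linear chain of C4, N5 and O6, with a formal positive charge on N5, a formal negative charge on O6 and a trifluoromethyl group on C4. In the other partner, C7 and C1 form the double bond of a five-membered carbon ring. C7 also bears an oxazole ring, attached through the carbon between its oxygen and nitrogen, while C1 bears one hydrogen. The reaction as drawn is `FC(F)(F)[C:4]#[N+:5][O-:6].c1coc([C:7]2=[CH:1]CCC2)n1>>FC(F)(F)[C:4]1=[N:5][O:6][C@H:1]2CCC[C@@:7]12c1ncco1`.

The step drawn here, read from left to right, is a 1,3-dipolar cycloaddition of a nitrile oxide to an alkene.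

Two bonds form, C4-C7 and O6-C1, while C7-C1 drops to a single bond and C4-N5 drops from a triple to a double bond. The new ring contains C4, N5, O6, C1 and C7, and it shares C1 and C7 with the carbon ring. How high is the saddle point between these two ends? In which kind of energy is its height quoted, and from which starting point is it counted?

The setting, unless another is named: electronic energy, ωB97M-V/def2-TZVP//B3LYP-D3(BJ)/def2-SVP, the gas phase, with a barrier measured from the separated molecules.

The calculation assigns the step a barrier of 11.7 kcal/mol at ωB97M-V/def2-TZVP//B3LYP-D3(BJ)/def2-SVP in the gas phase, in electronic energy, above the separated molecules. The vibrations of each structure enter with the next kind of energy, and the step then has a barrier of 12.4 kcal/mol at ωB97M-V/def2-TZVP//B3LYP-D3(BJ)/def2-SVP in the gas phase, in electronic energy with zero-point energy, above the separated molecules.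

The enthalpy of activation is the enthalpy of the transition state minus the enthalpy of the starting point. For this step it comes out as a barrier of 11.9 kcal/mol at ωB97M-V/def2-TZVP//B3LYP-D3(BJ)/def2-SVP in the gas phase, in enthalpy, above the separated molecules.

The series continues with a barrier of 26.8 kcal/mol at ωB97M-V/def2-TZVP//B3LYP-D3(BJ)/def2-SVP in the gas phase, in free energy (harmonic, 1 atm), above the separated molecules. At B3LYP-D3(BJ)/def2-SVP in the gas phase, free energy (harmonic, 1 atm) in place of electronic energy raises the barrier, counted from the separated molecules, by 15.1 kcal/mol. The treatment of the low modes enters next, with a barrier of 27.0 kcal/mol at ωB97M-V/def2-TZVP//B3LYP-D3(BJ)/def2-SVP in the gas phase, in free energy (low modes after Grimme, 1 atm), above the separated molecules. The standard state is the remaining choice. The molar convention brings a barrier of 24.9 kcal/mol at ωB97M-V/def2-TZVP//B3LYP-D3(BJ)/def2-SVP in the gas phase, in free energy (harmonic, 1 M), above the separated molecules. With the low modes treated as before, the entry is a barrier of 25.1 kcal/mol at ωB97M-V/def2-TZVP//B3LYP-D3(BJ)/def2-SVP in the gas phase, in free energy (low modes after Grimme, 1 M), above the separated molecules.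

All of these counts begin at the separated molecules. The two partners also form a complex at the reactant end of the path, and this minimum is a starting point of its own. Counted from there, the step has a barrier of 16.7 kcal/mol at ωB97M-V/def2-TZVP//B3LYP-D3(BJ)/def2-SVP in the gas phase, in electronic energy, above the complex of the two partners. The same starting point carries a barrier of 20.3 kcal/mol at ωB97M-V/def2-TZVP//B3LYP-D3(BJ)/def2-SVP in the gas phase, in free energy (harmonic, 1 atm), above the complex of the two partners.

Counted from the complex of the two partners the barrier in electronic energy at B3LYP-D3(BJ)/def2-SVP in the gas phase is 7.6 kcal/mol higher than counted from the separated molecules. Keep basis-set superposition in mind: with a double-zeta basis, partners that sit close use each other's basis functions, so the complex and the saddle point both come out a few kcal/mol too low relative to the separated molecules.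

Where does the step lead? The path shows a -50.1 kcal/mol reaction energy at ωB97M-V/def2-TZVP//B3LYP-D3(BJ)/def2-SVP in the gas phase, in electronic energy, between the minima at the two ends of the path. The geometry level has a -39.9 kcal/mol reaction energy at B3LYP-D3(BJ)/def2-SVP in the gas phase, in electronic energy, between the minima at the two ends of the path.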